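`CN(C)C(=O)[C:9]1=[CH:6][C@@H:3](C)[C:5](=[O:1])[CH2:7]1`

Look at the ring first. It has five atoms, and C5 is the ketone carbon, with O1 on it. On one side of C5 sits C3, which bears a methyl group and one hydrogen. On the other side sits C7, a plain methylene. The ring double bond joins C6 to C9, and C9 carries the dimethylamide group. With labels, the step is `CN(C)C(=O)[C:9]1=[CH:6][C@@H:3](C)[C:5](=[O:1])[CH2:7]1>>CN(C)C(=O)[C:9](/[CH:6]=[CH:3]/C)=[CH2:7].[C-:5]#[O+:1]`.

The step drawn here, read from left to right, is a cheletropic loss of carbon monoxide from a cyclic ketone to a diene.

C3-C5 and C7-C5 break. C3-C6 and C9-C7 each rise to a double bond, and C6-C9 drops to a single bond. C5 leaves with O1 as carbon monoxide.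

The forecaster reasoned that both bonds to C5 had to stretch before the diene and the carbon monoxide paid the cost back. The methyl group and the dimethylamide group should help the growing diene and take a little off the climb of the bare ring. For the overall energy, the forecaster argued that two single bonds were being traded for one further pi bond and the triple bond of carbon monoxide. The opening of the ring and the longer conjugation through the amide should help. Even so, the step should stay uphill on electronic energy alone.

From here on, energies are given in electronic energy at ωB97M-V/def2-TZVP//B3LYP-D3(BJ)/def2-SVP in the gas phase, unless something else is named, and a barrier is counted from the reactant at its lowest located minimum. The calculation arrives at a barrier in electronic energy above the reactant at its lowest located minimum at ωB97M-V/def2-TZVP//B3LYP-D3(BJ)/def2-SVP in the gas phase that comes to 52.3 kcal/mol. The blind forecast of 45.0 kcal/mol for the barrier in electronic energy above the reactant at its lowest located minimum at ωB97M-V/def2-TZVP//B3LYP-D3(BJ)/def2-SVP in the gas phase came out 7.3 kcal/mol too low.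

Zero-point energy comes next, and the step carries a barrier in electronic energy with zero-point energy above the reactant at its lowest located minimum at ωB97M-V/def2-TZVP//B3LYP-D3(BJ)/def2-SVP in the gas phase that comes to 49.7 kcal/mol. Next in line stands a barrier in enthalpy above the reactant at its lowest located minimum at ωB97M-V/def2-TZVP//B3LYP-D3(BJ)/def2-SVP in the gas phase that comes to 50.2 kcal/mol. Then comes a barrier in free energy (harmonic, 1 atm) above the reactant at its lowest located minimum at ωB97M-V/def2-TZVP//B3LYP-D3(BJ)/def2-SVP in the gas phase that comes to 49.0 kcal/mol.

The treatment of low modes after Grimme gives each vibration an entropy between that of a harmonic oscillator and that of a free rotor, closer to the rotor the softer the vibration, while zero-point energy and enthalpy stay harmonic. With that treatment the step has a barrier in free energy (low modes after Grimme, 1 atm) above the reactant at its lowest located minimum at ωB97M-V/def2-TZVP//B3LYP-D3(BJ)/def2-SVP in the gas phase that comes to 49.1 kcal/mol.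

The standard state is the last thing to change here. The harmonic treatment now gives a barrier in free energy (harmonic, 1 M) above the reactant at its lowest located minimum at ωB97M-V/def2-TZVP//B3LYP-D3(BJ)/def2-SVP in the gas phase that comes to 49.0 kcal/mol. The low-mode treatment gives a barrier in free energy (low modes after Grimme, 1 M) above the reactant at its lowest located minimum at ωB97M-V/def2-TZVP//B3LYP-D3(BJ)/def2-SVP in the gas phase that comes to 49.1 kcal/mol.

The starting point of the count can change as well. The step then shows a barrier in electronic energy above the minimum at the reactant end of the path at ωB97M-V/def2-TZVP//B3LYP-D3(BJ)/def2-SVP in the gas phase that comes to 52.2 kcal/mol.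

Now for where the step leads. Past the saddle point, the calculation shows a reaction energy of 24.1 kcal/mol in electronic energy between the minima at the two ends of the path at ωB97M-V/def2-TZVP//B3LYP-D3(BJ)/def2-SVP in the gas phase. Beside it stands a reaction energy of 28.3 kcal/mol in electronic energy between the minima at the two ends of the path at B3LYP-D3(BJ)/def2-SVP in the gas phase. The remaining figure for the step's end is a reaction energy of 23.8 kcal/mol in electronic energy between the separate, relaxed molecules of the two sides at ωB97M-V/def2-TZVP//B3LYP-D3(BJ)/def2-SVP in the gas phase. The blind forecast of 12.0 kcal/mol for the reaction energy in electronic energy between the separate, relaxed molecules of the two sides at ωB97M-V/def2-TZVP//B3LYP-D3(BJ)/def2-SVP in the gas phase came out 11.8 kcal/mol too low.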